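The difluoromethyl member: `O=[S:4]1(=O)[CH2:3][C:5](C(F)F)=[CH:1][C@H:2]1c1ccccc1>>O=[S:4]=O.FC(F)[C:5](=[CH2:3])/[CH:1]=[CH:2]\c1ccccc1`

The chloro member: `O=[S:4]1(=O)[CH2:3][C:5](Cl)=[CH:1][C@H:2]1c1ccccc1>>O=[S:4]=O.Cl[C:5](=[CH2:3])/[CH:1]=[CH:2]\c1ccccc1`

Read from left to right, both reactions drawn here are of one class: each is a cheletropic loss of sulfur dioxide from a 3-sulfolene to a diene.

The single change between the two structures is the group on C5: the difluoromethyl member carries a difluoromethyl group there, and the chloro member carries a chlorine atom. Each starting material is a five-membered cyclic sulfone with one carbon-carbon double bond in the ring. Going round the ring, S4 is bonded to the methylene carbon C3, C3 to C5, C5 through the ring double bond to C1, and C1 to C2, which carries a phenyl group and closes the ring back to S4.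

In both members the same two bonds break, C3-S4 and C2-S4. Sulfur leaves with its two oxygens as sulfur dioxide. In the carbon chain that stays behind, C3-C5 rises to a double bond, C1-C2 rises to a double bond, and C5-C1 drops to a single bond. The changed group sits on C5, an atom with no bond to sulfur. C5 is next to C3, which loses its bond to S4. The second product is an open-chain diene, with C3 as its methylene end, the changed group still on C5 and the phenyl group still on C2.

Each structure is the one optimised in the gas phase, with the solvent model added by a single-point calculation; every barrier below is an electronic energy at B3LYP-D3(BJ)/def2-SVP; gaps of 1.0 kcal/mol or less are left uncalled; the two barriers have the same kind of zero: the reactant at its lowest located minimum.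

For the difluoromethyl member the barrier in the gas phase is 19.0 kcal/mol, for the chloro member it is 19.0 kcal/mol; to the tenth there is no gap: too close to call.

In a conductor-like polarizable continuum model of acetonitrile the calculation gives 21.0 kcal/mol for the difluoromethyl member and 19.8 kcal/mol for the chloro member, a gap of 1.2 kcal/mol with the chloro member as the lower.

The difluoromethyl member's barrier moves by +2.0 kcal/mol from the gas phase to the conductor-like model of acetonitrile, the chloro member's by +0.8 kcal/mol; taken as the chloro member's barrier less the difluoromethyl member's, the gap is 0.0 kcal/mol in the gas phase and -1.2 kcal/mol in the conductor-like model of acetonitrile, a move of 1.2 kcal/mol.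

With 397 pairs of 293 reactions of this class counted, barriers move by 0.9 kcal/mol in the median, gaps by 0.7 kcal/mol, each taken without its sign; in eight of ten pairs the gap moves by 1.5 kcal/mol at most; among the 225 pairs with a called gap in the gas phase the order is the same in the conductor-like model of acetonitrile for 173, the other way round for 1 and too close to call for 51; this pair is among those counted.

For a further pair of this class, the gap in the conductor-like model of acetonitrile is estimated as the gap in the gas phase, plus or minus 1.5 kcal/mol in eight cases of ten; against a gap's 0.7 kcal/mol, a barrier's own median move is 0.9 kcal/mol: more, but not twice as much; the 1.5 kcal/mol comes from the spread of the gaps' moves and says nothing of the error of the continuum model.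

Here the gap moves by 1.2 kcal/mol, which is within the allowance of 1.5 kcal/mol; the order of the two is too close to call in the gas phase and called in the conductor-like model of acetonitrile, with the chloro member the lower.

How often such an estimate holds was counted on some computed cases of the class; for further cases it may hold less often.

Outside that comparison, on the same geometries, the more reliable ωB97M-V/def2-TZVP gives gas-phase barriers of 34.4 kcal/mol for the difluoromethyl member and 34.5 kcal/mol for the chloro member.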